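What can be said about this barrier before anything is computed for this molecule? The drawings come first. One reactant is `[H]/[C-:1]=[N+:7](\O)C(=C)N`, in which C1 carries a formal negative charge and one hydrogen and is drawn with a double bond to the positively charged N7; N7 also bears a hydroxyl group and a carbon that holds an amino group and a terminal methylene. The other reactant is ethene, `C=[CH2:2]`. In the product `C=C(N)[N:7](O)[CH2:1][CH:2]=C` the atom C1 is a methylene carbon between N7 and a vinyl group. Reading one drawing against the other, C1-C2 forms, C1-H2 forms, and C2-H2 breaks. The carbon C1 thus enters the bond between C2 and its hydrogen, and C1, C2 and H2 make up a three-membered ring at the transition state. The bond C1-N7 lies outside that ring and drops to a single bond.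

By what is such a reaction sorted with others? The members of the class share this much: C1-H2 and C1-C2 form, C2-H2 breaks, and C1-N7 changes its bond order, from two reactant molecules, in the RGD1 data set, computed anew at B3LYP-D3(BJ)/def2-SVP. Nothing else is shared by rule. The numbers of the class are counted over 36 of the reactions of this class from the RGD1 data set that we have computed anew, each with a path of our own that joins its two ends.

An energy now needs its convention: the level is ωB97M-V/def2-TZVP//B3LYP-D3(BJ)/def2-SVP in the gas phase and the energies are given in electronic energy, unless something else is named; a barrier is counted from the complex of the two partners. Over the counted reactions the calculations yield a median barrier of the class of 29.7 kcal/mol in electronic energy above the complex of the two partners. This median is the anchor, a number of the class and not a calculation of the present case. How does it carry over to this reaction? Here the class card's estimate of 29.7 kcal/mol for the barrier in electronic energy above the complex of the two partners at ωB97M-V/def2-TZVP//B3LYP-D3(BJ)/def2-SVP in the gas phase, made without this reaction, came out 0.9 kcal/mol too low. How reliable is such a transfer over the counted reactions? The test of the card against itself leaves a mean absolute error of 5.3 kcal/mol for the card's own estimate of the barrier in electronic energy (the median of the other members), each member left out in turn, and for 33% of the members the left-out estimate lies within two kcal/mol of the calculated barrier.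

The reaction's own path then supplies the energies. The climb to the saddle point comes out as a barrier of 30.6 kcal/mol in electronic energy above the complex of the two partners at ωB97M-V/def2-TZVP//B3LYP-D3(BJ)/def2-SVP in the gas phase. Between reactant complex and product the calculation finds a reaction energy of -46.3 kcal/mol in electronic energy between the minima at the two ends of the path at ωB97M-V/def2-TZVP//B3LYP-D3(BJ)/def2-SVP in the gas phase.

Where do the three ring atoms stand at the top of the path? The class offers a 90th-percentile C1-H2 length of 1.24 Å at the transition states of the class, a 10th-percentile C1-C2 length of 2.20 Å and a median C2-H2 length of 1.45 Å. For the breaking bond there is also a 90th-percentile C2-H2 length of 1.55 Å. Carried over to the hydrogen's new bond, the class card's estimate of 1.22 Å for C1-H2 at the transition state, made without this reaction, came out exactly right. For the new carbon-carbon bond, the class card's estimate of 2.30 Å for C1-C2 at the transition state, made without this reaction, came out 0.19 Å too long. For the bond that gives up the hydrogen, the class card's estimate of 1.45 Å for C2-H2 at the transition state, made without this reaction, came out 0.08 Å too long. The optimised saddle point itself has 1.22 Å for C1-H2 and 2.11 Å for C1-C2 and 1.37 Å for C2-H2 at the transition state. How far has the hydrogen travelled between its two carbons? For this question bond orders are Wiberg bond orders in the IAO basis, at B3LYP-D3(BJ)/def2-SVP. By that measure C2-H2 and C1-H2 are about equally far along at the transition state, and along the path the saddle point is central.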